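Take the reaction as drawn: `C[C-:6]([CH:3]=[CH2:7])[N+:1](c1cccc([N+](=O)[O-])c1)=[CH2:4]>>C[C:6]1=[CH:3][CH2:7][CH2:4][N:1]1c1cccc([N+](=O)[O-])c1`. Start with what sits on the reacting atoms. N1 bears a formal positive charge and carries a phenyl ring with a nitro group in the meta position. N1 is double-bonded to C4, a methylene end. Its other neighbour, C6, bears the formal negative charge and carries a methyl group and a vinyl group, whose atoms are C3 and the methylene end C7. What must change? Compare the two sides: C4-C7 forms, C6-C3 rises to a double bond, C3-C7 drops to a single bond and N1-C4 drops to a single bond. The product is a five-membered ring with one nitrogen, and the methyl group and the aryl ring stay where they were.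

As drawn, from left to right, this step is a 1,5-electrocyclisation of a C-vinyl azomethine ylide.

So what do you need to ask? How high is the barrier? From where is it counted? What do other levels give, and does a solvent continuum move it? Where does the step lead?

Before any number, fix the convention. The setting, unless another is named: electronic energy, ωB97M-V/def2-TZVP//B3LYP-D3(BJ)/def2-SVP, the gas phase, with a barrier measured from the reactant at its lowest located minimum. The calculation gives this step a barrier that comes to 9.4 kcal/mol in electronic energy above the reactant at its lowest located minimum at ωB97M-V/def2-TZVP//B3LYP-D3(BJ)/def2-SVP in the gas phase.

Is that count tied to a pair of partners? Here one molecule reacts, so there are no separated partners to count from. The path does have a minimum at its reactant end, and that is a starting point of its own. In the calculation, the same saddle point also has a barrier that comes to 4.6 kcal/mol in electronic energy above the minimum at the reactant end of the path at ωB97M-V/def2-TZVP//B3LYP-D3(BJ)/def2-SVP in the gas phase.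

Now change the level and leave the geometries alone. Keeping the structures of the saddle point and of the minima on both sides as B3LYP-D3(BJ)/def2-SVP gave them, the barrier in electronic energy above the reactant at its lowest located minimum in the gas phase is 10.9 kcal/mol at B3LYP-D3(BJ)/def2-SVP, 10.0 kcal/mol at PBE0-D3(BJ)/def2-SVP, 9.9 kcal/mol at ωB97X-D/6-311+G(d,p) and 9.4 kcal/mol at ωB97M-V/def2-TZVP. You can also set each of two levels against the level of the geometries. Going from B3LYP-D3(BJ)/def2-SVP to PBE0-D3(BJ)/def2-SVP//B3LYP-D3(BJ)/def2-SVP, in electronic energy in the gas phase, moves the barrier, counted from the reactant at its lowest located minimum, by 0.9 kcal/mol: the two values count as about the same. Going from B3LYP-D3(BJ)/def2-SVP to ωB97X-D/6-311+G(d,p)//B3LYP-D3(BJ)/def2-SVP, in electronic energy in the gas phase, moves the barrier, counted from the reactant at its lowest located minimum, by 1.0 kcal/mol: the two values count as about the same.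

And the surroundings? Four comparisons remain, two for each of two solvents. Here is the first solvent. Going from the gas phase to a conductor-like polarizable continuum model of acetonitrile at B3LYP-D3(BJ)/def2-SVP, in electronic energy, moves the barrier, counted from the reactant at its lowest located minimum, by 0.3 kcal/mol: the two values count as about the same. Going from the gas phase to the SMD (solvation model based on density) continuum model of acetonitrile at B3LYP-D3(BJ)/def2-SVP, in electronic energy, moves the barrier, counted from the reactant at its lowest located minimum, by 0.0 kcal/mol: the two values count as about the same. Now the second solvent. Going from the gas phase to a conductor-like polarizable continuum model of toluene at B3LYP-D3(BJ)/def2-SVP, in electronic energy, moves the barrier, counted from the reactant at its lowest located minimum, by 0.2 kcal/mol: the two values count as about the same. Going from the gas phase to the SMD (solvation model based on density) continuum model of toluene at B3LYP-D3(BJ)/def2-SVP, in electronic energy, moves the barrier, counted from the reactant at its lowest located minimum, by 0.0 kcal/mol: the two values count as about the same.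

Where does the step lead? The ring closes with a reaction energy that comes to -49.1 kcal/mol in electronic energy between the minima at the two ends of the path at B3LYP-D3(BJ)/def2-SVP in the gas phase. The step also has a reaction energy that comes to -54.4 kcal/mol in electronic energy between the minima at the two ends of the path at ωB97M-V/def2-TZVP//B3LYP-D3(BJ)/def2-SVP in the gas phase.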